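What could the forecaster see? Only the two drawn molecules, the product, the bonds that change, and the method by which the answer was to be obtained; no energy, no length, no bond order. The step is `N#C[C:3]#[N+:7][O-:5].COC(=O)[C:9](CO)=[CH2:1]>>COC(=O)[C@@:9]1(CO)[C:3](C#N)=[N:7][O:5][CH2:1]1`. Partner A is `N#C[C:3]#[N+:7][O-:5]`, which bears C3, O5 and N7, and partner B is `[CH2:1]=[C:9](CO)C(=O)OC`, which bears C1 and C9. As drawn, C3-C9 forms and O5-C1 forms, and a ring of five atoms closes in the product. C9 carries both the ester group and the hydroxymethyl group, whereas C1 is a plain methylene end. C3 carries the cyano group.

How high should the barrier be? The forecaster reasoned that the cyano group pulls electron density away from C3. It reasoned that the dipole would then be a poor nucleophile toward an alkene that is itself short of electrons, so that the orbital match should be weak. The forecaster thought that joining C3 to the fully substituted C9 should be the less favourable way round. It expected the ester group to give up part of its conjugation with the alkene on the way to the saddle point, which should cost some energy. From all this the forecaster guessed a moderate climb out of the complex of the two molecules.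

What should the saddle point look like? The forecaster expected O5-C1 to be the longer of the two new contacts, because it mistakenly thought a carbon-oxygen bond to be intrinsically longer and weaker; such a bond is in fact shorter than a carbon-carbon single bond and typically about as strong. It expected C3-C9 to be shortened by the overlap of two carbon orbitals. The forecaster judged that neither bond would have gone a long way, and it concluded that the saddle point should lie at the middle of the path.

Now the geometry. The optimised saddle point has C3-C9 at 2.26 Å at the transition state. The forecast of 2.20 Å for C3-C9 came out 0.06 Å too short, which counts as a hit. The other new contact appears as O5-C1 at 2.20 Å. On the oxygen side, the forecast of 2.28 Å for O5-C1 came out 0.08 Å too long, which counts as a hit. The guess that O5-C1 would be the longer contact does not hold, however: it is slightly shorter than C3-C9.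

What does the climb cost? For the energies, barriers are counted from the complex of the two partners; unless something else is named they are given in electronic energy, in the gas phase, at ωB97M-V/def2-TZVP//B3LYP-D3(BJ)/def2-SVP. The calculation arrives at a barrier of 17.8 kcal/mol in electronic energy above the complex of the two partners at ωB97M-V/def2-TZVP//B3LYP-D3(BJ)/def2-SVP in the gas phase. The blind forecast of 14.0 kcal/mol for the barrier in electronic energy above the complex of the two partners at ωB97M-V/def2-TZVP//B3LYP-D3(BJ)/def2-SVP in the gas phase came out 3.8 kcal/mol too low. Beyond the saddle point comes a reaction energy of -42.3 kcal/mol in electronic energy between the minima at the two ends of the path at ωB97M-V/def2-TZVP//B3LYP-D3(BJ)/def2-SVP in the gas phase.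

How far have the bonds come at the top? A word on the measure: the bond orders are of Wiberg's kind, in the IAO basis and the charges are IAO charges, at B3LYP-D3(BJ)/def2-SVP. In the computed structure C3-C9 has covered 28% of the way to its product bond order at the transition state, and O5-C1 has covered 29% of the way to its product bond order. As to where the saddle point lies on the path, the blind forecast that the transition state would be central does not hold: the saddle point is early.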